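`C[CH:1]=[N+:3]=[N-:5].COC[CH:2]=[S:7]`

Two new bonds have to be made here, C1-S7 and N5-C2, and you can read both off the reaction as drawn: `C[CH:1]=[N+:3]=[N-:5].COC[CH:2]=[S:7]>>COC[C@H:2]1[N:5]=[N:3][C@H:1](C)[S:7]1`. As drawn, from left to right, this step is a 1,3-dipolar cycloaddition of a diazo compound to a thiocarbonyl group.

Let us take the partners one at a time. In `C[CH:1]=[N+:3]=[N-:5]` you see that C1 carries a methyl group and one hydrogen, and a double bond joins it to N3. N3 bears the formal plus charge, and a second double bond joins it to the terminal N5, which bears the formal minus charge. In `COC[CH:2]=[S:7]` C2 carries one hydrogen and a methoxymethyl group, and a double bond joins it to S7.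

Now look at the other side, `COC[C@H:2]1[N:5]=[N:3][C@H:1](C)[S:7]1`. S7 is joined to both C1 and C2, N5 is joined to C2, and N3 links N5 to C1. You can check this by walking round the ring: from C2 to N5, on to N3, on to C1, on to S7 and back to C2. The ring holds two carbons, two nitrogens and one sulfur. The methyl group stays on C1, the methoxymethyl group stays on C2, and N3 and N5 carry no formal charge in this drawing. C1-N3 drops to a single bond, and S7-C2 drops to a single bond.

You have the structures, and now you need the terms for the path. The level is B3LYP-D3(BJ)/def2-SVP in the gas phase and the energies are given in electronic energy, unless something else is named; a barrier is counted from the complex of the two partners. By bond order is meant the Wiberg bond order in the IAO basis.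

Follow the path from the reactant end, and keep your eye on the pairs C1 and S7, N5 and C2: at 25% of the stretch of the path in which the bonds change the electronic energy at B3LYP-D3(BJ)/def2-SVP in the gas phase is 2.2 kcal/mol above the complex of the two partners, with C1-S7 at 2.60 Å (bond order 0.21), N5-C2 at 2.39 Å (0.21).

Where does the transition state lie? The transition state lies at 34% of the stretch of the path in which the bonds change. How high is the barrier to get there? The calculation gives a barrier of 2.5 kcal/mol in electronic energy above the complex of the two partners at B3LYP-D3(BJ)/def2-SVP in the gas phase. Beside it stands a barrier of 3.4 kcal/mol in electronic energy above the complex of the two partners at ωB97M-V/def2-TZVP//B3LYP-D3(BJ)/def2-SVP in the gas phase. How far have the two forming bonds come at that point? The two forming bonds have made 25% of their change in bond order at the transition state, on average: by that measure (under 40% early, over 60% late) it is early; where it lies on the way, in per cent of the stretch, is another measure. The path runs in one stage.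

Stay with C1-S7 and N5-C2, and go on past the transition state: at 75% of the stretch of the path in which the bonds change the electronic energy at B3LYP-D3(BJ)/def2-SVP in the gas phase is 10.1 kcal/mol below the complex of the two partners, with C1-S7 at 2.14 Å (bond order 0.74), N5-C2 at 1.84 Å (0.72). In the calculation, the point at 75% of that stretch is not the path's end: its energy stands 18.4 kcal/mol above the minimum at the product end of the path. The step comes out with a reaction energy of -28.5 kcal/mol in electronic energy between the minima at the two ends of the path at B3LYP-D3(BJ)/def2-SVP in the gas phase. For steps of this kind the more reliable ωB97M-V/def2-TZVP puts the reaction energy about 8 kcal/mol lower than B3LYP-D3(BJ)/def2-SVP does, which would make it about -36 kcal/mol for this step.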